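The bonds to be made and broken are named by the atom labels of the reaction `CC(=O)[N-:6]/[N+:4](C)=[N:8]/C(F)(F)F.C[CH:1]=[CH2:9]>>CC(=O)[N:6]1[N:4](C)[N:8](C(F)(F)F)[CH2:9][C@@H:1]1C`. As drawn, from left to right, this step is a 1,3-dipolar cycloaddition of an azimine to an alkene. Two bonds form: N8-C9 joins one end of the azimine to the methylene end of the alkene, and N6-C1 joins its other end to the alkene carbon that bears the methyl group. No bond is drawn as breaking outright. N8-N4 drops to a single bond, and C9-C1 drops to a single bond. The azimine is an open chain of three nitrogens. N6, at one end, has the formal negative charge and carries an acetyl group. N4, in the middle, has the formal positive charge and carries a methyl group. N8, at the other end, carries a trifluoromethyl group. The alkene is propene, in which C1 also bears one hydrogen and C9 two. The product is neutral: N6, N4, N8, C9 and C1 make up a five-membered ring with three adjacent nitrogens, and C1 is drawn there as a stereocentre of one configuration. Barriers are told in electronic energy, at B3LYP-D3(BJ)/def2-SVP; the geometries are those optimised in the gas phase, and a solvent model enters by single-point energies on them; each barrier stands above the separated molecules. This step's numbers are for its endo transition state. For this step a barrier of 5.2 kcal/mol in the gas phase stands beside one of 6.6 kcal/mol in a conductor-like polarizable continuum model of acetonitrile: the change of medium shifts the barrier by +1.4 kcal/mol. With 203 steps of this class counted, a median shift of +4.1 kcal/mol is found, and a span of +1.7 kcal/mol to +6.3 kcal/mol for eight of ten; this step, itself counted, lies below that span. When a further step of the class is taken up, the estimate of the barrier in the conductor-like model of acetonitrile is the value in the gas phase plus 4.1 kcal/mol; the margin that goes with the estimate is 2.4 kcal/mol, the span's greatest distance from the median; the margin is on the shift alone, not on how true the continuum model is; the margin of this class is larger than half of its median shift (2.4 kcal/mol against 4.1 kcal/mol): in eight of ten counted steps the barrier shifts the same way, by +1.7 kcal/mol at one end and +6.3 kcal/mol at the other. On the present step 5.2 kcal/mol plus 4.1 kcal/mol comes out at 9.3 kcal/mol; computed in the conductor-like model of acetonitrile, the barrier is 6.6 kcal/mol, and that leaves 2.7 kcal/mol, outside the margin; with nothing added the gap would be 1.4 kcal/mol: on this step the rule does worse than leaving the barrier as it is. On the same geometries the more reliable ωB97M-V/def2-TZVP gives this step a gas-phase barrier of 12.8 kcal/mol.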